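A: On seeing `C(Oc1ccc(C(C)(C)C)cc1)C(Nc1cc([c:4](OCC(O)=O)[cH:3][cH:9]1)F)=O.F[C:7](F)F>>CC(c1ccc(cc1)OCC(NC1=[CH:9][C@@H:3]([C:4](C(=C1)F)OCC(=O)O)[C:7](F)(F)F)=O)(C)C`, the forecaster thought of a strongly electrophilic radical meeting a ring.

B: The step is an attack of a small carbon radical on a ring carbon of a six-membered aromatic ring.

B: Which carbon would the radical attack, and what would form?

A: The forecaster expected C7 to attack C3 and give a cyclohexadienyl radical.

B: What would favour that carbon?

A: It reasoned that the oxygen on C4 should stabilise the spin that develops there.

B: And the ring as a partner?

A: The forecaster judged the ring fairly electron-rich overall despite the fluorine and the acid-bearing side chain. It reasoned that charge passing from the ring to the radical should stabilise the transition state.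

B: How should the energy of the step look?

A: The forecaster expected a strongly exothermic step, with a new carbon-carbon sigma bond gained. Such a step should have an early transition state.

B: What does that mean for the barrier?

A: The forecaster argued that the donor substituents should bring it beneath the barrier for plain benzene. Attraction between the radical and this large substrate should lower it further. The forecaster concluded that the barrier should remain above zero.

B: And the forming bond?

A: An early transition state should have a long C3-C7 distance and little pyramidalisation at C3. The forecaster expected that distance to be much greater than the final single bond.

B: Now the calculation. What are the terms?

A: For everything below, the measure is gas-phase electronic energy, from the separate molecules. The origin of the energies and geometries is the neural network potential OrbMol v2.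

B: How high does the barrier lie?

A: The computed transition state gives a 3.1 kcal/mol barrier. The blind guess of 2.5 kcal/mol for the barrier lies 0.6 kcal/mol under the calculated value. A single initial conformer lies behind the barrier.

B: And the two sides of the step?

A: They differ by a -21.3 kcal/mol reaction energy between the separate, relaxed molecules of the two sides.

B: In the drawn product C3 carries the trifluoromethyl group. What do the ring bonds around it measure?

A: The calculation yields C3-C4 at 1.39 Å at the reactant end and C9-C3 measuring 1.39 Å at the reactant end of the path. Then come C3-C4 measuring 1.41 Å in the transition state and C9-C3 measuring 1.41 Å at the saddle point. The computed structures also hold C3-C4 measuring 1.50 Å at the end of the path and C9-C3 measuring 1.50 Å in the path's last minimum.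

B: And the new bond?

A: The optimised structures have C3-C7 measuring 1.54 Å at the end of the path and C3-C7 measuring 2.19 Å at the transition state. The forecast of 2.35 Å for C3-C7 is 0.16 Å longer than the calculated value. The potential stands in for ωB97M-V/def2-TZVPD. A shift fitted to DFT on like steps raised the energy of the separated reactants by four tenths of a kcal/mol.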